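`COC[N:7]=[N+:6]=[N-:3].c1cc(C[C:1]#[CH:5])co1`

Two bonds have to be made here, N7-C1 and N3-C5, and you can see them in the drawing: `COC[N:7]=[N+:6]=[N-:3].c1cc(C[C:1]#[CH:5])co1>>COC[n:7]1[n:6][n:3][cH:5][c:1]1Cc1ccoc1`. Follow the atoms along it. N7 carries the methoxymethyl group, and N3 stands at the other end of the nitrogen chain. C1 carries the methylene group that leads to the furan ring, and C5 carries the hydrogen. Each new bond joins an end of that chain to a carbon of the triple bond. Now look at the right-hand side of the drawing: the product carries a five-membered ring. The drawing has no bond breaking outright, yet the computed order of N6-N3 and of C1-C5 goes down along the path.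

As drawn, from left to right, this step is a 1,3-dipolar cycloaddition of an azide to an alkyne.

What is open? How high is the barrier of this step? And when you say "the barrier", which number do you mean, given that one saddle point can be quoted in several ways?

Let us fix a starting convention: here the level is ωB97M-V/def2-TZVP//B3LYP-D3(BJ)/def2-SVP in the gas phase, energies are told in electronic energy and a barrier is measured from the separated molecules, save where something else is named. On that footing the step has a barrier that comes to 17.9 kcal/mol above the separated molecules, in electronic energy at ωB97M-V/def2-TZVP//B3LYP-D3(BJ)/def2-SVP in the gas phase.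

What happens when you change the kind of energy? Bring in the zero-point energy and you get a barrier that comes to 18.8 kcal/mol above the separated molecules, in electronic energy with zero-point energy at ωB97M-V/def2-TZVP//B3LYP-D3(BJ)/def2-SVP in the gas phase. Turn to enthalpy, and the calculation has a barrier that comes to 18.3 kcal/mol above the separated molecules, in enthalpy at ωB97M-V/def2-TZVP//B3LYP-D3(BJ)/def2-SVP in the gas phase. Next comes free energy, where you meet a barrier that comes to 32.0 kcal/mol above the separated molecules, in free energy (harmonic, 1 atm) at ωB97M-V/def2-TZVP//B3LYP-D3(BJ)/def2-SVP in the gas phase.

And the soft vibrations? The treatment of low modes after Grimme places the entropy of each vibration between that of a harmonic oscillator and that of a free rotor, the softer the vibration the closer to the rotor, while zero-point energy and enthalpy stay harmonic. With that treatment the saddle point carries a barrier that comes to 32.7 kcal/mol above the separated molecules, in free energy (low modes after Grimme, 1 atm) at ωB97M-V/def2-TZVP//B3LYP-D3(BJ)/def2-SVP in the gas phase.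

What about the standard state? Switching it gives a barrier that comes to 30.1 kcal/mol above the separated molecules, in free energy (harmonic, 1 M) at ωB97M-V/def2-TZVP//B3LYP-D3(BJ)/def2-SVP in the gas phase. Switching it for the low-mode treatment as well gives a barrier that comes to 30.8 kcal/mol above the separated molecules, in free energy (low modes after Grimme, 1 M) at ωB97M-V/def2-TZVP//B3LYP-D3(BJ)/def2-SVP in the gas phase.

Now go back to electronic energy, keep the geometries and change the method. One set of structures, the saddle point and the minima on both sides as optimised at B3LYP-D3(BJ)/def2-SVP, gives a barrier in electronic energy above the separated molecules in the gas phase of 11.5 kcal/mol at B3LYP-D3(BJ)/def2-SVP, 15.4 kcal/mol at M06-2X/6-31G(d), 20.5 kcal/mol at M06-2X/def2-TZVP, 17.1 kcal/mol at ωB97X-D/6-311+G(d,p) and 17.9 kcal/mol at ωB97M-V/def2-TZVP. Take the methods one at a time against the level of the geometries. Set against B3LYP-D3(BJ)/def2-SVP, M06-2X/6-31G(d)//B3LYP-D3(BJ)/def2-SVP raises the barrier, counted from the separated molecules, by 3.9 kcal/mol; both barriers are in electronic energy in the gas phase. Set against B3LYP-D3(BJ)/def2-SVP, M06-2X/def2-TZVP//B3LYP-D3(BJ)/def2-SVP raises the barrier, counted from the separated molecules, by 9.0 kcal/mol; both barriers are in electronic energy in the gas phase. Set against B3LYP-D3(BJ)/def2-SVP, ωB97X-D/6-311+G(d,p)//B3LYP-D3(BJ)/def2-SVP raises the barrier, counted from the separated molecules, by 5.6 kcal/mol; both barriers are in electronic energy in the gas phase.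

Where does the step lead? The path ends with a -65.8 kcal/mol reaction energy between the minima at the two ends of the path, in electronic energy at B3LYP-D3(BJ)/def2-SVP in the gas phase. The step also has a -66.9 kcal/mol reaction energy between the minima at the two ends of the path, in electronic energy at ωB97M-V/def2-TZVP//B3LYP-D3(BJ)/def2-SVP in the gas phase.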